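I begin with what the forecaster could see. It had the drawn structures, the list of changing bonds, the method and the medium. It had no number from any calculation.

The reactant is `[H]/N=C(/C)[N:2]([NH2:9])[CH2:1]C/[CH:4]=[N:8]\[H]`. The products are `[H]/N=C(C)\[N:2]=[N:9]\[H]` and `C1[CH:4]([NH2:8])[CH2:1]1`. I read the changes off the drawings. C4-C1 forms, and that gives a three-membered carbon ring in the amine product. N8-H9 forms. C1-N2 breaks. H9-N9 breaks. The reacting atoms N9, H9, N8, C4, C1 and N2 make a ring of six atoms at the transition state.

Now the forecaster's reasoning, kept short. The forecaster reasoned that the products should lie well above the reactant, since a small ring and a high-energy diazene would be created. It reasoned that breaking a sigma bond from carbon to nitrogen while closing that ring should be costly, with poor overlap expected at C1. The forecaster thought the amidine group next to N2 would help somewhat, and that the proton arriving on N8 would make C4 a better target for attack. Even with that help it expected a high barrier. From the unfavourable energy balance the forecaster inferred that the transition state should be late. The forecaster argued that proton transfer between two nitrogens should be easy, so H9 would sit largely on N8 at the transition state. For C4-C1 the forecaster pictured a distance between the reactant's separation and the bond length in the finished ring, and it expected the value to lean toward the ring.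

The RGD1 data set gives the saddle point and the energies: electronic energies at B3LYP-D3/TZVP in the gas phase, each side as the set optimised it, each molecule on its own. Ours, on the set's geometries, are the bond orders (Wiberg, IAO basis) and the IAO charges, at B3LYP-D3(BJ)/def2-SVP. The set assigned the saddle point to this reaction with a trained classifier, and it reports no path followed from it at a DFT level.

I take the carbon-carbon closure as my opening question. The optimised saddle point has C4-C1 measuring 2.05 Å at the transition state. The forecast of 1.85 Å for C4-C1 is 0.20 Å shorter than the calculated value.

Next the hydrogen. I find N8-H9 measuring 1.28 Å, next to H9-N9 measuring 1.27 Å. On the new N-H bond: the forecast of 1.05 Å for N8-H9 is 0.23 Å shorter than the calculated value.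

The remaining distance belongs to the breaking bond to the leaving nitrogen. The geometry shows C1-N2 measuring 2.40 Å.

How far has each bond come? I go through them one at a time. C4-C1 has made 40% of its change in bond order, and N8-H9 has made 47% of its change in bond order. C1-N2 has made 67% of its change in bond order, and H9-N9 has made 48% of its change in bond order. H9-N9 and N8-H9 are about equally far along at the transition state. At the transition state, C1-N2 is further along than C4-C1. Averaging is the step I want now: the four forming and breaking bonds have made 50% of their change in bond order on average at the transition state. As for where the saddle point stands, the blind forecast that the transition state would be late does not hold: the saddle point is central.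

The energies come at the end. Between the two sides the calculation gives a reaction energy that comes to 40.9 kcal/mol. For the way back there is a reverse barrier of 24.5 kcal/mol above the separate products. In the forward direction I arrive at a barrier above the reactant that comes to 65.4 kcal/mol. Height of the climb: the blind forecast of 70.0 kcal/mol for the barrier lies 4.6 kcal/mol over the calculated value.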